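Study notes: what "the barrier" means for this step. The structures first: `C/[CH:9]=[CH:3]/[CH:2]=[CH:6]/C.CCOC[CH:7]=[O:4]>>CCOC[C@H:7]1[C@@H:9](C)[CH:3]=[CH:2][C@@H:6](C)[O:4]1`. C9 and C6 are the two ends of the diene, each with a methyl group, and C3 and C2 sit between them. C7 is the aldehyde carbon, double-bonded to O4, and the methylene next to it bears an ethoxy group. C9-C7 and C6-O4 form. C3-C2 rises to a double bond, while C9-C3, C2-C6 and C7-O4 each drop to a single bond. The product ring has six atoms, five carbons and O4.

The step drawn here, read from left to right, is a hetero-Diels-Alder reaction of a diene with a heterodienophile.

The forecaster reasoned that a carbonyl partner with no strong activation and no Lewis acid would be reluctant. It reasoned that the methyl groups on C9 and C6 would raise the electron density of the diene and hinder both bond-forming ends. The forecaster thought the ether oxygen would exert only a mild pull on the carbonyl. For the whole step the forecaster reasoned that trading two pi bonds for two sigma bonds with one strong carbon-oxygen bond among them would release energy. It expected less release than from an all-carbon cycloaddition because a strong carbonyl pi bond would be lost. It also expected some cost from the methyl group and the side chain on neighbouring ring carbons.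

Now the calculation. Unless the sentence names something else, read every energy as electronic energy at ωB97M-V/def2-TZVP on geometries from B3LYP-D3(BJ)/def2-SVP in the gas phase and every barrier as measured from the separated molecules. The endo transition state, with its ring of six reacting atoms, has a barrier that comes to 23.0 kcal/mol above the separated molecules, in electronic energy at ωB97M-V/def2-TZVP//B3LYP-D3(BJ)/def2-SVP in the gas phase. The blind forecast of 26.0 kcal/mol for the barrier in electronic energy above the separated molecules at ωB97M-V/def2-TZVP//B3LYP-D3(BJ)/def2-SVP in the gas phase came out 3.0 kcal/mol too high.

Next, the kinds of energy, one at a time. With zero-point energy the count becomes a barrier that comes to 26.0 kcal/mol above the separated molecules, in electronic energy with zero-point energy at ωB97M-V/def2-TZVP//B3LYP-D3(BJ)/def2-SVP in the gas phase. The enthalpy of activation is the enthalpy difference between the transition state and the starting point: electronic energy plus zero-point and thermal contributions. Enthalpy gives a barrier that comes to 24.7 kcal/mol above the separated molecules, in enthalpy at ωB97M-V/def2-TZVP//B3LYP-D3(BJ)/def2-SVP in the gas phase. Free energy gives a barrier that comes to 39.9 kcal/mol above the separated molecules, in free energy (harmonic, 1 atm) at ωB97M-V/def2-TZVP//B3LYP-D3(BJ)/def2-SVP in the gas phase. Treating the low modes after Grimme gives a barrier that comes to 40.3 kcal/mol above the separated molecules, in free energy (low modes after Grimme, 1 atm) at ωB97M-V/def2-TZVP//B3LYP-D3(BJ)/def2-SVP in the gas phase. Changing the standard state brings a barrier that comes to 38.4 kcal/mol above the separated molecules, in free energy (low modes after Grimme, 1 M) at ωB97M-V/def2-TZVP//B3LYP-D3(BJ)/def2-SVP in the gas phase. The harmonic counterpart is a barrier that comes to 38.0 kcal/mol above the separated molecules, in free energy (harmonic, 1 M) at ωB97M-V/def2-TZVP//B3LYP-D3(BJ)/def2-SVP in the gas phase.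

All of that counts from the separated molecules. The other zero is the complex of the two partners, the minimum at the reactant end of the path. The electronic count from there is a barrier that comes to 23.1 kcal/mol above the complex of the two partners, in electronic energy at ωB97M-V/def2-TZVP//B3LYP-D3(BJ)/def2-SVP in the gas phase. Enthalpy gives a barrier that comes to 23.2 kcal/mol above the complex of the two partners, in enthalpy at ωB97M-V/def2-TZVP//B3LYP-D3(BJ)/def2-SVP in the gas phase. The low-mode treatment after Grimme gives a barrier that comes to 27.8 kcal/mol above the complex of the two partners, in free energy (low modes after Grimme, 1 atm) at ωB97M-V/def2-TZVP//B3LYP-D3(BJ)/def2-SVP in the gas phase. For the distance between the two zeros, counted from the complex of the two partners the barrier in electronic energy at B3LYP-D3(BJ)/def2-SVP in the gas phase is 2.2 kcal/mol higher than counted from the separated molecules. One caution: in a basis of this size each partner borrows the other's basis functions once the two are close, which lowers the complex and the transition state by a few kcal/mol against the separated molecules (basis-set superposition).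

Last, where the step leads. The step has a reaction energy that comes to -20.6 kcal/mol between the minima at the two ends of the path, in electronic energy at ωB97M-V/def2-TZVP//B3LYP-D3(BJ)/def2-SVP in the gas phase. The step shows a reaction energy that comes to -18.4 kcal/mol between the minima at the two ends of the path, in electronic energy at B3LYP-D3(BJ)/def2-SVP in the gas phase. The separated molecules give a reaction energy that comes to -27.9 kcal/mol between the separate, relaxed molecules of the two sides, in electronic energy at ωB97M-V/def2-TZVP//B3LYP-D3(BJ)/def2-SVP in the gas phase. The blind forecast of -20.0 kcal/mol for the reaction energy in electronic energy between the separate, relaxed molecules of the two sides at ωB97M-V/def2-TZVP//B3LYP-D3(BJ)/def2-SVP in the gas phase came out 7.9 kcal/mol too high.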